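`[H]/[N:2]=[C:7](/[C:8](O)=[CH:9]\[CH3:1])[CH2:3]O`

What has to be made and what has to be broken? C3-H1 forms, while C1-H1 breaks and C3-C7 breaks. Written out with its labels, the step is `[H]/[N:2]=[C:7](/[C:8](O)=[CH:9]\[CH3:1])[CH2:3]O>>O[CH3:3].O[C:8](=[C:7]=[NH:2])[CH:9]=[CH2:1]`. The reactant `[H]/[N:2]=[C:7](/[C:8](O)=[CH:9]\[CH3:1])[CH2:3]O` carries a hydroxymethyl group on the imine carbon C7 and a methyl group, C1, at the end of the enol chain. The hydrogen H1 leaves C1 and arrives at C3, and C3 departs with its hydroxyl group as `CO`. What remains is `[CH2:1]=[CH:9][C:8](O)=[C:7]=[NH:2]`. In the drawn structures C1-C9 rises to a double bond, C8-C9 drops to a single bond, and C8-C7 rises to a double bond.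

What does the saddle point look like? Six of the seven named atoms form a ring there: C1, H1, C3, C7, C8 and C9. N2 stands outside that ring, and the changing bond C7-N2 lies outside it too.

Before any energy is quoted, a sceptic asks what exactly is being counted, and from where. The convention is this: barriers are counted from the minimum at the reactant end of the path; unless something else is named they are given in electronic energy, in the gas phase, at B3LYP-D3(BJ)/def2-SVP. The saddle point and the minima on both sides were optimised at that level, and every other level is a single point on those structures.

How high is the climb at the geometry's own level? The saddle point stands behind an 89.7 kcal/mol barrier in electronic energy above the minimum at the reactant end of the path at B3LYP-D3(BJ)/def2-SVP in the gas phase. Where does the path end? The products come with a reaction energy in electronic energy between the minima at the two ends of the path at B3LYP-D3(BJ)/def2-SVP in the gas phase that comes to 41.7 kcal/mol.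

How far does the number depend on the level named beside it? Take the second level. The single points yield a 96.8 kcal/mol barrier in electronic energy above the minimum at the reactant end of the path at M06-2X/def2-TZVP//B3LYP-D3(BJ)/def2-SVP in the gas phase. As for the shift, set against B3LYP-D3(BJ)/def2-SVP, M06-2X/def2-TZVP//B3LYP-D3(BJ)/def2-SVP raises the barrier, counted from the minimum at the reactant end of the path, by 7.1 kcal/mol, both in electronic energy in the gas phase. The same single points lead to a reaction energy in electronic energy between the minima at the two ends of the path at M06-2X/def2-TZVP//B3LYP-D3(BJ)/def2-SVP in the gas phase that comes to 40.9 kcal/mol.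

What does the third level say? Here the products arrive with a reaction energy in electronic energy between the minima at the two ends of the path at ωB97M-V/def2-TZVP//B3LYP-D3(BJ)/def2-SVP in the gas phase that comes to 41.7 kcal/mol. For the saddle point one finds a 97.9 kcal/mol barrier in electronic energy above the minimum at the reactant end of the path at ωB97M-V/def2-TZVP//B3LYP-D3(BJ)/def2-SVP in the gas phase. Set against B3LYP-D3(BJ)/def2-SVP, ωB97M-V/def2-TZVP//B3LYP-D3(BJ)/def2-SVP raises the barrier, counted from the minimum at the reactant end of the path, by 8.2 kcal/mol, both in electronic energy in the gas phase.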